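Drawing first, for later me: `O=[c:5]1[o:8][c:9](-c2cccc(-c3cccc(Cl)c3)c2)[n:7][s:6]1>>O=[C:5]=[O:8].Clc1cccc(-c2cccc([C:9]#[N+:7][S-:6])c2)c1`. The ring has five atoms. C9 carries a biaryl group with a chlorine on its outer ring, and its ring neighbours are O8 and N7. N7 is bonded to S6, and S6 to C5. C5 is the carbonyl carbon, bonded to O8 and S6.

The step drawn here, read from left to right, is a loss of carbon dioxide from a 1,3,4-oxathiazol-2-one to a nitrile sulfide.

Two bonds break, C9-O8 and S6-C5. The product side has C5-O8 as a double bond and C9-N7 as a triple bond.

The forecaster reasoned that the ring would have some delocalization to give up. It reasoned that two bonds would have to be largely broken before the new bonds could repay them. The forecaster judged that the aryl group would help the developing dipole only somewhat. The forecaster thought the chlorophenyl ring too remote to matter. The forecaster reasoned that losing carbon dioxide would be favourable, but that the nitrile sulfide would be a high-energy dipole with a fragile nitrogen-sulfur link. It expected the new cumulated bonds to fall short of repaying the lost ring bonds, so the step should end uphill in electronic energy.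

Convention for everything below: the level is ωB97M-V/def2-TZVP//B3LYP-D3(BJ)/def2-SVP in the gas phase and the energies are given in electronic energy, unless something else is named; a barrier is counted from the reactant at its lowest located minimum.

How high is the saddle point? The calculation arrives at a barrier in electronic energy above the reactant at its lowest located minimum at ωB97M-V/def2-TZVP//B3LYP-D3(BJ)/def2-SVP in the gas phase that comes to 41.4 kcal/mol. The blind forecast of 34.0 kcal/mol for the barrier in electronic energy above the reactant at its lowest located minimum at ωB97M-V/def2-TZVP//B3LYP-D3(BJ)/def2-SVP in the gas phase was 7.4 kcal/mol too low.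

Now the walk through the kinds of energy. With zero-point energy included, the count stands at a barrier in electronic energy with zero-point energy above the reactant at its lowest located minimum at ωB97M-V/def2-TZVP//B3LYP-D3(BJ)/def2-SVP in the gas phase that comes to 39.3 kcal/mol. Enthalpy comes next, with a barrier in enthalpy above the reactant at its lowest located minimum at ωB97M-V/def2-TZVP//B3LYP-D3(BJ)/def2-SVP in the gas phase that comes to 39.9 kcal/mol.

The free energy of activation is the Gibbs energy of the saddle point minus that of the starting minimum, with thermal and entropic terms included.

The harmonic treatment gives a barrier in free energy (harmonic, 1 atm) above the reactant at its lowest located minimum at ωB97M-V/def2-TZVP//B3LYP-D3(BJ)/def2-SVP in the gas phase that comes to 38.1 kcal/mol. Grimme's treatment of the low modes brings a barrier in free energy (low modes after Grimme, 1 atm) above the reactant at its lowest located minimum at ωB97M-V/def2-TZVP//B3LYP-D3(BJ)/def2-SVP in the gas phase that comes to 38.5 kcal/mol. The last switch is the standard state, and there the calculation holds a barrier in free energy (low modes after Grimme, 1 M) above the reactant at its lowest located minimum at ωB97M-V/def2-TZVP//B3LYP-D3(BJ)/def2-SVP in the gas phase that comes to 38.5 kcal/mol. For the geometry method alone, going from electronic energy to free energy (low modes after Grimme, 1 M) at B3LYP-D3(BJ)/def2-SVP in the gas phase lowers the barrier, counted from the reactant at its lowest located minimum, by 2.9 kcal/mol.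

Where does the count start? So far the zero has been the reactant at its lowest located minimum. Counting from the other zero, the path has a barrier in electronic energy above the minimum at the reactant end of the path at ωB97M-V/def2-TZVP//B3LYP-D3(BJ)/def2-SVP in the gas phase that comes to 41.4 kcal/mol.

Now, where the step leads. The path ends at a reaction energy of 17.5 kcal/mol in electronic energy between the minima at the two ends of the path at ωB97M-V/def2-TZVP//B3LYP-D3(BJ)/def2-SVP in the gas phase. The geometry method has a reaction energy of 8.4 kcal/mol in electronic energy between the minima at the two ends of the path at B3LYP-D3(BJ)/def2-SVP in the gas phase. The products come to a reaction energy of 22.1 kcal/mol in electronic energy between the separate, relaxed molecules of the two sides at ωB97M-V/def2-TZVP//B3LYP-D3(BJ)/def2-SVP in the gas phase. The blind forecast of 12.0 kcal/mol for the reaction energy in electronic energy between the separate, relaxed molecules of the two sides at ωB97M-V/def2-TZVP//B3LYP-D3(BJ)/def2-SVP in the gas phase was 10.1 kcal/mol too low.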